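How many ways can this sulfur-bearing diene and this ketone combine, and how high is the barrier on each?

Let us begin with what the drawings show. The diene is `CS/[CH:7]=[CH:2]/[CH:5]=[CH2:1]`: C7 carries the methylthio group, C2 and C5 stand in the middle of the chain, and C1 is a bare methylene end. Its partner is `C=CC(=O)[CH:6]=[CH2:9]`, a ketone with two vinyl arms. One arm reacts: C6 is joined to the carbonyl carbon, and C9 is the methylene end of that arm. The other arm stays as drawn.

Two new bonds must close a six-membered ring, and the drawings allow two pairings. In the meta pairing, C1-C6 forms and C7-C9 forms, as in `CS/[CH:7]=[CH:2]/[CH:5]=[CH2:1].C=CC(=O)[CH:6]=[CH2:9]>>C=CC(=O)[C@@H:6]1[CH2:1][CH:5]=[CH:2][C@@H:7](SC)[CH2:9]1`. C9 then stands between the sulfur-bearing carbon and the acyl-bearing carbon. In the ortho pairing, C1-C9 forms and C7-C6 forms, as in `CS/[CH:7]=[CH:2]/[CH:5]=[CH2:1].C=CC(=O)[CH:6]=[CH2:9]>>C=CC(=O)[C@@H:6]1[C@@H:7](SC)[CH:2]=[CH:5][CH2:1][CH2:9]1`. The sulfur-bearing carbon and the acyl-bearing carbon are then neighbours. In both pairings C5-C2 rises to a double bond, while C1-C5, C2-C7 and C6-C9 each drops to a single bond. Each pairing comes in two forms, exo and endo. That makes four paths, with these products: exo meta `C=CC(=O)[C@@H]1CC=C[C@@H](SC)C1`, exo ortho `C=CC(=O)[C@H]1CCC=C[C@@H]1SC`, endo meta `C=CC(=O)[C@H]1CC=C[C@@H](SC)C1` and endo ortho `C=CC(=O)[C@H]1CCC=C[C@H]1SC`. At every transition state the reacting atoms form a ring of six atoms, and the ketone's carbonyl group is s-cis to the reacting C6-C9 double bond in all four paths.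

Now, what would one expect from the structures alone? The forecaster reasoned that the methylthio group would concentrate the diene's highest occupied orbital at C1. It reasoned that the ketone would leave the largest vacancy at C9. The forecaster judged that pairing C1 with C9 and C7 with C6 would be the best match. The forecaster expected that the meta pairing would mismatch both ends and lie clearly higher. The forecaster reasoned that the endo approach would gain an added attraction from the carbonyl. It reasoned that the exo approach would forfeit that attraction. It judged that the orbital matching would outweigh the endo-exo difference. The forecaster expected that the barriers would rise from the endo ortho path through the exo ortho path and the endo meta path to the exo meta path.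

Unless something else is named, an energy here is an electronic energy at ωB97M-V/def2-TZVP on geometries from B3LYP-D3(BJ)/def2-SVP in the gas phase, and a barrier is counted from the separated molecules. For the four paths side by side: the blind forecast that the barriers would rise in the order the endo ortho path, the exo ortho path, the endo meta path and the exo meta path holds as far as the calculation tells them apart: in rising order of the barrier in electronic energy above the separated molecules at ωB97M-V/def2-TZVP//B3LYP-D3(BJ)/def2-SVP in the gas phase: the endo ortho path, 10.8 kcal/mol; the exo ortho path, 12.7 kcal/mol; the endo meta path, 14.8 kcal/mol, and the exo meta path, 15.3 kcal/mol, about the same.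

Two of those paths share the ortho pairing. The endo ortho path is favoured over the exo ortho path, of the paths computed. For that pair, the barrier in electronic energy above the separated molecules at ωB97M-V/def2-TZVP//B3LYP-D3(BJ)/def2-SVP in the gas phase of the endo ortho path lies 1.9 kcal/mol below that of the exo ortho path. Between the two pairings in the endo form, the barrier in electronic energy above the separated molecules at ωB97M-V/def2-TZVP//B3LYP-D3(BJ)/def2-SVP in the gas phase of the endo meta path lies 4.0 kcal/mol above that of the endo ortho path. Over all four paths the calculation spans a range of 4.5 kcal/mol between the lowest and the highest value of the barrier in electronic energy above the separated molecules at ωB97M-V/def2-TZVP//B3LYP-D3(BJ)/def2-SVP in the gas phase in the series.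

And the reaction energies of the four paths? In rising order of the reaction energy in electronic energy between the separate, relaxed molecules of the two sides at ωB97M-V/def2-TZVP//B3LYP-D3(BJ)/def2-SVP in the gas phase: the endo meta path, -45.9 kcal/mol, and the exo ortho path, -45.8 kcal/mol, and the exo meta path, -45.5 kcal/mol, and the endo ortho path, -45.2 kcal/mol, about the same.

Next come the transition states themselves. Bond orders are Wiberg bond orders in the IAO basis and charges are IAO charges, at B3LYP-D3(BJ)/def2-SVP. The transition state is early in all four paths.

Take the meta pairing with its two new bonds. On average the two forming bonds stand at 38% of their change in bond order at the transition state of the exo meta path, and on average the two forming bonds stand at 37% of their change in bond order at the transition state of the endo meta path. The ortho pairing comes next: on average the two forming bonds stand at 33% of their change in bond order at the transition state of the exo ortho path, and on average the two forming bonds stand at 31% of their change in bond order at the transition state of the endo ortho path.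

Now ask of each new bond how it stands against its partner. At the transition state of the exo meta path, C1-C6 is less advanced than C7-C9. Turning to the ortho pairing, C1-C9 is further along than C7-C6 at the transition state of the exo ortho path, and at the transition state of the endo ortho path, C1-C9 is further along than C7-C6. The synchronicity puts one number on each path: in rising order of the synchronicity at the transition state: the endo ortho path, 0.44; the exo ortho path, 0.51; the endo meta path, 0.80, and the exo meta path, 0.80, about the same.

The two carbons of the reacting vinyl arm carry charges too. The endo meta path shows C9 with a charge of -0.25 e at the transition state of the endo meta path and C6 with a charge of -0.18 e. The endo ortho path shows C9 with a charge of -0.22 e at the transition state of the endo ortho path and C6 with a charge of -0.22 e.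

How far do the barriers hang on the level? The meta paths also come with a barrier of 8.9 kcal/mol in electronic energy above the separated molecules at B3LYP-D3(BJ)/def2-SVP in the gas phase on the exo meta path and a barrier of 8.5 kcal/mol in electronic energy above the separated molecules at B3LYP-D3(BJ)/def2-SVP in the gas phase on the endo meta path. The ortho paths come with a barrier of 4.3 kcal/mol in electronic energy above the separated molecules at B3LYP-D3(BJ)/def2-SVP in the gas phase on the exo ortho path and a barrier of 2.6 kcal/mol in electronic energy above the separated molecules at B3LYP-D3(BJ)/def2-SVP in the gas phase on the endo ortho path.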